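Which bonds change in this step, and what barrier do two kinds of calculation give for it, here and on the next step of its class?

Look at the groups on the reacting atoms, in the reaction as drawn: `CN(C)[C:9]([N-:4][N+:1]#[C:3]C)=[O:8]>>CN(C)[c:9]1[n:4][n:1][c:3](C)[o:8]1`. The step drawn here, read from left to right, is a ring closure of an N-acyl nitrile imine to a 1,3,4-oxadiazole.

Take the reactant from its methyl end. C3 carries a methyl group, and its other bond, to N1, is drawn as a triple bond. N1 bears a formal positive charge and its neighbour N4 a formal negative charge. N4 is joined to C9, the carbonyl carbon, which holds a double bond to O8 and carries a dimethylamino group. Five atoms carry labels, and they lie along one open chain in the order C3, N1, N4, C9, O8. The reactant has no ring, and the whole change happens inside this one molecule.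

The two ends of that labelled chain are C3 and O8, and C3-O8 is the one new bond that forms. No bond breaks, and no bond to hydrogen changes. The other changes are changes of order. C9-O8 drops to a single bond. N4-C9 rises to a double bond. C3-N1 drops to a double bond.

What is new in the product is a five-membered ring, drawn neutral. O8 now links C3 and C9, C3 still bears its methyl group and C9 its dimethylamino group, and N1 and N4 are the two ring nitrogens, side by side.

The geometries come from B3LYP-D3(BJ)/def2-SVP; the barriers, electronic energies in the gas phase, count from the reactant at its lowest located minimum. This step's barrier is 8.9 kcal/mol at B3LYP-D3(BJ)/def2-SVP and 8.2 kcal/mol at B3LYP-D3(BJ)/def2-TZVP: it moves by -0.7 kcal/mol. Its class, 97 steps computed alike, has a median of -0.2 kcal/mol for that change, with eight of ten from -0.9 kcal/mol to -0.1 kcal/mol: this step lies inside that span. Between B3LYP-D3(BJ)/def2-SVP and B3LYP-D3(BJ)/def2-TZVP the class's median move is small, -0.2 kcal/mol: on a next step of this class computed alike it is the allowance that counts: 0.7 kcal/mol around the barrier at B3LYP-D3(BJ)/def2-SVP with the median added, as in eight of ten or more of these steps. This step's own sum, 8.7 kcal/mol, misses its barrier at B3LYP-D3(BJ)/def2-TZVP by 0.5 kcal/mol: within the allowance; taken as it is, the barrier at B3LYP-D3(BJ)/def2-SVP misses that at B3LYP-D3(BJ)/def2-TZVP by 0.7 kcal/mol; this step is one of the 97 steps counted.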